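`CC(C)(C)c1on[c:5]([NH:2][C:3]([c:6]2cc(-c3ccccc3)[nH]n2)=[O:1])[cH:4]1`

The rings of this molecule are an isoxazole bearing a tert-butyl group, a pyrazole, and a phenyl ring bonded to that pyrazole. An amide link joins the isoxazole to the pyrazole: ring carbon C5 of the isoxazole is bonded to N2, N2 to the carbonyl carbon C3, and C3 to ring carbon C6 of the pyrazole. O1 sits on C3, H2 sits on N2, and C4 is the ring carbon beside C5, with a hydrogen of its own. `CC(C)(C)c1on[c:5]([NH:2][C:3]([c:6]2cc(-c3ccccc3)[nH]n2)=[O:1])[cH:4]1` The moving part is the bond C3-N2, with O1 at one end and the groups C5 and H2 at the other. No bond forms or breaks: this is a rotation around the carbon-nitrogen bond of an N-aryl amide. C5 and H2 trade places: C5 is on the side of O1 before the turn, H2 after the turn. A neural network potential named OrbMol v2 yielded energies and coordinates.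

The forecaster took the start, with C5 on the side of O1, for the ordinary trans secondary amide, with the isoxazole held away from the pyrazole. N2-H2 lay beside the pyridine-like nitrogen of the pyrazole in a weak contact, and the hydrogen on C4 lay near O1, which kept the ring in the amide plane and made this start well stabilised. The end, with H2 beside O1, seemed to lose both contacts and to push the isoxazole toward the pyrazole, forcing one ring out of plane with some repulsion between the rings. That change was judged to cost clearly more than in simple anilides. For the barrier, the forecaster reasoned that the nitrogen lone pair was shared with an electron-poor isoxazole and that the carbonyl was conjugated with the pyrazole, which weakened the amide double-bond character and favoured a barrier lower than in alkyl amides. The loss of the stabilising contacts at the saddle was taken to offset part of this. At the saddle the nitrogen was pictured as pyramidalising with its resonance broken, stretching the axis to almost a single bond.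

The potential was built to copy ωB97M-V in def2-TZVPD. At the transition state C3-N2 is 1.45 Å; it is 1.38 Å before the turn and 1.38 Å after the turn. For the axis at the saddle point the forecast was 1.44 Å, 0.01 Å too short. Two torsions follow the turn, each running from O1 through C3-N2 to a group on N2. Before the turn the torsion O1-C3-N2-H2 is about 170°, at the saddle point 66°, after the turn about 10°. At the saddle point the dihedral angle O1-C3-N2-C5 comes to -61°; it is about 0° before the turn and about -170° after the turn. At the saddle point both groups on N2 lean toward O1, one on each face of the carbonyl plane. The angle sum at N2 goes from 360° before the turn to about 335° at the transition state and to 360° after the turn. The twist about C5-N2 (zero when flat) moves from about 5° through about 40° in the transition structure to about 30°. C3-C6 turns as well on the way, and C3-C6 is 1.49 Å before the turn, 1.48 Å at the saddle point and 1.49 Å after the turn. C3-O1 moves from 1.21 Å before the turn to 1.20 Å in the transition state and to 1.21 Å after the turn. The energies come last. Energies are gas-phase electronic energy, counted from the first minimum. The turn costs a climb of 14.4 kcal/mol to the saddle point. A single starting conformer lies behind the barrier. The guess of 17.0 kcal/mol for the barrier came out 2.6 kcal/mol too high. Only one of the two ways over the top was calculated. The second minimum sits 3.1 kcal/mol above the first, leaving 11.3 kcal/mol for the reverse step. The guess for the end minus the start, 6.0 kcal/mol, ended up 2.9 kcal/mol too high.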